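What sits on the atoms that will react? The dipole is `CC(=O)/[CH:1]=[N+:5](/C)[O-:3]`: C1 bears a hydrogen and an acetyl group and is double-bonded to N5, and N5 bears a methyl group and O3. Its partner is `C[C:2](CC#N)=[CH2:6]`: C2 bears a methyl group and a cyanomethyl group, and C6 is the bare methylene end of the double bond. So one alkene carbon carries two groups and the other carries none.

What is left open by these structures? Two new bonds must join the molecules, and only the pairing can differ. C1-C2 and O3-C6 form on the paths named substituted carbon at carbon, as drawn in `CC(=O)/[CH:1]=[N+:5](/C)[O-:3].C[C:2](CC#N)=[CH2:6]>>CC(=O)[C@@H:1]1[N:5](C)[O:3][CH2:6][C@@:2]1(C)CC#N`. C1-C6 and O3-C2 form on the paths named substituted carbon at oxygen, as drawn in `CC(=O)/[CH:1]=[N+:5](/C)[O-:3].C[C:2](CC#N)=[CH2:6]>>CC(=O)[C@H:1]1[N:5](C)[O:3][C@@:2](C)(CC#N)[CH2:6]1`. On all four paths, C1-N5 and C2-C6 each drop to a single bond. Each pairing comes in an endo and an exo form, named by the methyl group on the alkene: endo when it points to the side of the dipole's middle atom, exo when it points away. At every transition state the reacting atoms form a ring of five atoms, and the carbonyl group on C1 is s-trans.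

What could be told before any calculation? The forecaster reasoned that the acetyl group would make the dipole electron-poor and leave its accepting orbital largest on C1. It reasoned that the donating orbital of the alkene would be largest on C6, and that this matching would join C1 to C6. The forecaster argued that a bond from C1 to C2 would press two substituted centres together, while it thought that O3 would reach C2 at small cost. The forecaster expected that both paths with the substituted carbon at oxygen would lie below both paths with the substituted carbon at carbon. The forecaster reasoned that the exo form would keep the acetyl group away from the alkene substituents and the methyl group on N5, and it expected that exo would lie below endo in each pair.

Here the level is ωB97M-V/def2-TZVP//B3LYP-D3(BJ)/def2-SVP in the gas phase, energies are told in electronic energy and a barrier is measured from the separated molecules, save where something else is named. The four barriers come next. The blind forecast that the barriers would rise in the order the exo substituted carbon at oxygen path, the endo substituted carbon at oxygen path, the exo substituted carbon at carbon path and the endo substituted carbon at carbon path holds as far as the calculation tells them apart: in rising order of the barrier in electronic energy above the separated molecules at ωB97M-V/def2-TZVP//B3LYP-D3(BJ)/def2-SVP in the gas phase: the exo substituted carbon at oxygen path, 11.5 kcal/mol; the endo substituted carbon at oxygen path, 13.4 kcal/mol; the exo substituted carbon at carbon path, 16.7 kcal/mol, and the endo substituted carbon at carbon path, 17.0 kcal/mol, about the same.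

How do the two paths with the substituted carbon at oxygen stand to each other? The exo substituted carbon at oxygen path is favoured over the endo substituted carbon at oxygen path, of the paths computed, and the barrier in electronic energy above the separated molecules at ωB97M-V/def2-TZVP//B3LYP-D3(BJ)/def2-SVP in the gas phase of the exo substituted carbon at oxygen path lies 1.9 kcal/mol below that of the endo substituted carbon at oxygen path. And the exo forms of the two pairings? The barrier in electronic energy above the separated molecules at ωB97M-V/def2-TZVP//B3LYP-D3(BJ)/def2-SVP in the gas phase of the exo substituted carbon at oxygen path lies 5.2 kcal/mol below that of the exo substituted carbon at carbon path. The whole set spans a range of 5.5 kcal/mol between the lowest and the highest value of the barrier in electronic energy above the separated molecules at ωB97M-V/def2-TZVP//B3LYP-D3(BJ)/def2-SVP in the gas phase in the series.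

What has to be known next is how far the forming bonds have come at each transition state. By bond order is meant the Wiberg bond order in the IAO basis, by charge the IAO charge, at B3LYP-D3(BJ)/def2-SVP. The two forming bonds have made 38% of their change in bond order on average at the transition state of the exo substituted carbon at oxygen path, and the two forming bonds have made 36% of their change in bond order on average at the transition state of the endo substituted carbon at oxygen path. The two forming bonds have made 44% of their change in bond order on average at the transition state of the exo substituted carbon at carbon path, and the two forming bonds have made 42% of their change in bond order on average at the transition state of the endo substituted carbon at carbon path. The transition state of the exo substituted carbon at oxygen path is early, and the transition state of the endo substituted carbon at oxygen path is early. The transition state of the exo substituted carbon at carbon path is central, and the transition state of the endo substituted carbon at carbon path is central.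

How even is the pair of forming bonds? The paths with the substituted carbon at oxygen show a synchronicity of 0.89 at the transition state of the exo substituted carbon at oxygen path and a synchronicity of 0.92 at the transition state of the endo substituted carbon at oxygen path. The paths with the substituted carbon at carbon show a synchronicity of 0.91 at the transition state of the exo substituted carbon at carbon path and a synchronicity of 0.93 at the transition state of the endo substituted carbon at carbon path. Does the mean share of change in the forming bonds go along with the barrier?

Among the four paths, in every pair that differs in both, the lower barrier in electronic energy above the separated molecules at ωB97M-V/def2-TZVP//B3LYP-D3(BJ)/def2-SVP in the gas phase goes with the smaller mean share of their change in bond order that the two forming bonds have made at the transition state; in two further pairs the barrier differs though that share does not.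

Now the charge on O3. In rising order of the charge on O3 at the transition state: the endo substituted carbon at oxygen path, -0.45 e, and the exo substituted carbon at oxygen path, -0.45 e, about the same; the endo substituted carbon at carbon path, -0.39 e, and the exo substituted carbon at carbon path, -0.38 e, about the same. Does that charge go along with the barrier?

Among the four paths, in every pair that differs in both, the lower barrier in electronic energy above the separated molecules at ωB97M-V/def2-TZVP//B3LYP-D3(BJ)/def2-SVP in the gas phase goes with the more negative charge on O3 at the transition state; in one further pair the barrier differs though that charge does not.

Next, the two alkene carbons. The calculation has C6 with a charge of -0.32 e at the transition state of the exo substituted carbon at oxygen path and C2 with a charge of 0.09 e. Beside them stand C6 with a charge of -0.19 e at the transition state of the exo substituted carbon at carbon path and C2 with a charge of -0.01 e.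

Last come the reaction energies. In rising order of the reaction energy in electronic energy between the separate, relaxed molecules of the two sides at ωB97M-V/def2-TZVP//B3LYP-D3(BJ)/def2-SVP in the gas phase: the endo substituted carbon at oxygen path, -36.1 kcal/mol, and the exo substituted carbon at oxygen path, -35.8 kcal/mol, about the same; the exo substituted carbon at carbon path, -31.2 kcal/mol, and the endo substituted carbon at carbon path, -30.7 kcal/mol, about the same. Does the reaction energy go along with the barrier here?

Among the four paths, in every pair that differs in both, the lower barrier in electronic energy above the separated molecules at ωB97M-V/def2-TZVP//B3LYP-D3(BJ)/def2-SVP in the gas phase goes with the lower reaction energy between the separate, relaxed molecules of the two sides; in one further pair the barrier differs though the reaction energy does not.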